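I start at the reactant end of the path, with `F[C:2](F)(F)[N+:5]#[C-:3]`. I read it atom by atom. C2 carries three fluorines, and that is the trifluoromethyl group. C2 is bonded to N5. N5 has a formal positive charge and a triple bond to C3. C3 has a formal negative charge and nothing else attached, so C3 is the terminal atom of the chain.

Now the other end: `F[C:2](F)(F)[C:3]#[N:5]`. Here C2 is bonded to C3, C3 has the triple bond to N5, and N5 is the terminal atom. The formal charges are gone. The atoms are the same and the connectivity is new.

I make my list. C2-C3 forms. C2-N5 breaks. One bond forms and one breaks, and both sit on C2. C3-N5 is drawn triple at both ends. So the trifluoromethyl group travels from one end of a two-atom unit to the other end of that unit. Everything I need to watch is around C2.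

I settle how to watch it. I will read C2-C3 and C2-N5 by their lengths and bond orders. Bond orders are Wiberg bond orders in the IAO basis and charges are IAO charges. I also need heights. Unless something else is named, an energy here is an electronic energy at B3LYP-D3(BJ)/def2-SVP in the gas phase, and a barrier is counted from the minimum at the reactant end of the path.

Now my questions, and I write them down plainly. How many stages has this path? Where along it does the transition state lie? How high is that transition state? At what point does each of the two bonds reach the middle of its change? I commit to no answer yet. I walk the path.

My opening stop is on the climb, and I look at the two distances from C2, one to C3 and one to N5. 24% into the stretch of the path in which the bonds change, the electronic energy at B3LYP-D3(BJ)/def2-SVP in the gas phase stands at 37.8 kcal/mol above the minimum at the reactant end of the path; C2-C3 is 2.07 Å long (bond order 0.18), C2-N5 is 1.64 Å long (0.73).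

Next I take the shape of the whole path. The path has a single stage. Good, that gives me one saddle point to locate. The transition state comes at 58% of the stretch of the path in which the bonds change. I want its character as well. Judged by how far the bond changes have come, the transition state is central.

Now the height of that saddle point. For the climb I write down a barrier in electronic energy above the minimum at the reactant end of the path at B3LYP-D3(BJ)/def2-SVP in the gas phase that comes to 54.0 kcal/mol. Right beside it I write down a barrier in electronic energy above the minimum at the reactant end of the path at ωB97M-V/def2-TZVP//B3LYP-D3(BJ)/def2-SVP in the gas phase that comes to 48.3 kcal/mol.

That leaves the question about the two bonds, and I take them one at a time. C2-C3 reaches half of its change at 59% of the stretch of the path in which the bonds change. C2-N5 reaches half of its change at 47% of that stretch.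

I have one stop left to make. I go to the far end of the stretch and look at the same two distances from C2 again. 99% into the stretch of the path in which the bonds change, the electronic energy at B3LYP-D3(BJ)/def2-SVP in the gas phase stands at 29.1 kcal/mol above the minimum at the reactant end of the path; C2-C3 is 1.55 Å long (bond order 0.90), C2-N5 is 2.17 Å long (0.08).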